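Structures first: `CC(C)/[CH:1]=[S+:5]/[O-:2].CC(C)O[CH:9]=[CH2:8]>>CC(C)O[C@H:9]1[O:2][S:5][C@@H:1](C(C)C)[CH2:8]1`. C1 carries an isopropyl group and one hydrogen, and it is double-bonded to S5. S5 carries the terminal oxygen O2. On the other partner, C9 carries the isopropoxy group and C8 is the bare methylene end. The step drawn here, read from left to right, is a 1,3-dipolar cycloaddition of a sulfine (a thiocarbonyl oxide) to an alkene. Two bonds form, C1-C8 and O2-C9, while C1-S5 and C8-C9 each drop to a single bond. The product ring has five members: C9, O2, S5, C1 and C8.

Now the forecaster's line of thought, to keep apart from the numbers. The forecaster reasoned that the alkoxy group would make C8 nucleophilic and C9 electrophilic. It reasoned that C1 would be the electrophilic end of the sulfine and O2 the nucleophilic end. The forecaster concluded that such a matched pair should close in one concerted event, and it judged the height of the barrier from that match. The forecaster reasoned that swapping the alkene pi bond, the weak carbon-sulfur pi bond and the semipolar sulfur-oxygen bond for two new sigma bonds should release energy. It expected the weak sulfur-oxygen single bond in the ring to temper that gain.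

The transition state in these notes is the endo one, its five reacting atoms forming a ring. How high is it? What follows is electronic energy at ωB97M-V/def2-TZVP on geometries from B3LYP-D3(BJ)/def2-SVP in the gas phase wherever nothing else is named, with each barrier counted from the separated molecules. For the plain climb, the calculation has a barrier in electronic energy above the separated molecules at ωB97M-V/def2-TZVP//B3LYP-D3(BJ)/def2-SVP in the gas phase that comes to 12.7 kcal/mol. The blind forecast of 12.0 kcal/mol for the barrier in electronic energy above the separated molecules at ωB97M-V/def2-TZVP//B3LYP-D3(BJ)/def2-SVP in the gas phase was 0.7 kcal/mol too low, which counts as a hit.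

Next, the same saddle point in other kinds of energy. With zero-point energy included, it has a barrier in electronic energy with zero-point energy above the separated molecules at ωB97M-V/def2-TZVP//B3LYP-D3(BJ)/def2-SVP in the gas phase that comes to 14.1 kcal/mol. Enthalpy gives a barrier in enthalpy above the separated molecules at ωB97M-V/def2-TZVP//B3LYP-D3(BJ)/def2-SVP in the gas phase that comes to 13.6 kcal/mol. The harmonic free energy brings a barrier in free energy (harmonic, 1 atm) above the separated molecules at ωB97M-V/def2-TZVP//B3LYP-D3(BJ)/def2-SVP in the gas phase that comes to 27.1 kcal/mol. Treating the low modes after Grimme gives a barrier in free energy (low modes after Grimme, 1 atm) above the separated molecules at ωB97M-V/def2-TZVP//B3LYP-D3(BJ)/def2-SVP in the gas phase that comes to 28.0 kcal/mol.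

Note to self on the standard state: for a free energy of dissolved species, it places every species at a reference concentration of unit molarity, which is a choice of reference and no change in the molecules. On that footing, the harmonic treatment has a barrier in free energy (harmonic, 1 M) above the separated molecules at ωB97M-V/def2-TZVP//B3LYP-D3(BJ)/def2-SVP in the gas phase that comes to 25.2 kcal/mol. The Grimme treatment has a barrier in free energy (low modes after Grimme, 1 M) above the separated molecules at ωB97M-V/def2-TZVP//B3LYP-D3(BJ)/def2-SVP in the gas phase that comes to 26.1 kcal/mol.

All of that counts from the separated molecules. The path itself starts at the complex of the two partners, and from that minimum the calculation has a barrier in electronic energy above the complex of the two partners at ωB97M-V/def2-TZVP//B3LYP-D3(BJ)/def2-SVP in the gas phase that comes to 17.8 kcal/mol. From the same complex, the free-energy count has a barrier in free energy (low modes after Grimme, 1 M) above the complex of the two partners at ωB97M-V/def2-TZVP//B3LYP-D3(BJ)/def2-SVP in the gas phase that comes to 20.6 kcal/mol.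

Last, where the step leads. The path ends with a -34.9 kcal/mol reaction energy in electronic energy between the minima at the two ends of the path at ωB97M-V/def2-TZVP//B3LYP-D3(BJ)/def2-SVP in the gas phase. The geometry level shows a -41.2 kcal/mol reaction energy in electronic energy between the minima at the two ends of the path at B3LYP-D3(BJ)/def2-SVP in the gas phase. The separate molecules show a -40.7 kcal/mol reaction energy in electronic energy between the separate, relaxed molecules of the two sides at ωB97M-V/def2-TZVP//B3LYP-D3(BJ)/def2-SVP in the gas phase. The blind forecast of -28.0 kcal/mol for the reaction energy in electronic energy between the separate, relaxed molecules of the two sides at ωB97M-V/def2-TZVP//B3LYP-D3(BJ)/def2-SVP in the gas phase was 12.7 kcal/mol too high.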